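The step to study: `[Pd:6]([C@@H:2]([CH2:3]c1c(NC(c2c3c(Cl)cccn3nc2)=O)cccc1)C(OC)=O)([Cl:5])<-[C:1]1N(C(C)C)C=CN1C(C)C>>[PdH:6]<-1([Cl:5])(<-[C:1]2N(C(C)C)C=CN2C(C)C)<-[CH:2](C(=O)OC)=[CH:3]1c1c(cccc1)NC(c1cnn2cccc(Cl)c12)=O` The step is the loss of a beta hydrogen from a palladium alkyl to the metal. Walk in from the far end of the start: a fused pyrazolopyridine carrying chlorine holds an amide carbonyl, the amide nitrogen sits on a benzene ring, the neighbouring ring carbon holds C3, C3 leads on to C2 with its methyl ester, and C2 sits on Pd6. Both energies and geometries were computed with a neural network potential named OrbMol v2. In the starting complex Pd6 holds a diisopropyl imidazolylidene carbene and chloride. At the start H3 and C3 are held by Pd6 in an agostic contact, which the drawing omits. As drawn, Pd6-H3 forms, and C3-H3 breaks; C3 joins Pd6 as part of the bound alkene. At the start C2 stands across Pd6 from C1, at the end the former H3 from Cl5; forms with the ligands rearranged were not computed.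

Working from the drawing, the type of step and a note on the start, with no number in hand, the forecaster reasoned that the start was already primed, with H3 and C3 leaning on Pd6, the vacant site occupied and the C3-H3 bond stretched. Only a slide of H3 onto the metal seemed necessary, with no costly rotation or ligand loss, and the forecaster judged the barrier small. The carbene looked like a strong donor that stayed put opposite C2 and kept electron density on the metal, which favoured cleaving the bond, while the incoming hydride seemed well placed opposite chloride, a weak partner. The alkene was expected to end opposite the carbene, a less comfortable place, though the ester on C2 made it a good acceptor of back-donation and the aryl on C3 could conjugate with the new double bond if the amide-bearing ring twisted into place. That crowding, and still more the lost carbon-metal sigma bond, led the forecaster to put the hydride alkene end slightly above the agostic start, with the barrier only slightly above that, as the reverse insertion looked almost free. An uphill step pointed to a late saddle point, with H3 almost fully bound to Pd6, a little longer than in a finished hydride, and the C3-H3 bond stretched well beyond its agostic length.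

Now the calculation. OrbMol v2 aims to copy ωB97M-V/def2-TZVPD; a small network taught at that level on similar steps corrected its electronic energies. Energies first, then geometry. Counting starts at the first minimum, in gas-phase electronic energy. The path climbs an activation barrier of 2.0 kcal/mol. The path started from one initial conformer. On the barrier the forecaster named 5.0 kcal/mol, which is 3.0 kcal/mol too high. The second minimum sits 4.0 kcal/mol below the first. For end minus start the forecast came to 3.0 kcal/mol, 7.0 kcal/mol too high. In one direction, forward or back, the barrier lies near the method's error, and electronic energies hold no zero-point energy, and a hydrogen moves in this step.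

Follow the hydrogen next. At the saddle point Pd6-H3 is 1.55 Å, at the end 1.54 Å. The guess for Pd6-H3 at the saddle, 1.60 Å, was 0.05 Å too long. At the start C3-H3 is 1.24 Å, at the transition state 1.67 Å. For C3-H3 in the transition structure the forecast stood at 1.45 Å, 0.22 Å too short. Then the alkene carbons. Pd6-C3 is 2.24 Å at the start and 2.20 Å in the transition structure. Pd6-C2 goes from 2.05 Å at the start to 2.13 Å at the transition state and to 2.26 Å at the end. C2-C3 is 1.47 Å at the start, 1.41 Å at the saddle and 1.36 Å at the end. The bound alkene ends with its two groups on opposite sides of the double bond. The other ligands on the metal come last. Pd6-C1 passes from 2.07 Å through 2.03 Å at the saddle to 1.99 Å. At the transition state Pd6-Cl5 is 2.37 Å; it is 2.32 Å at the start and 2.42 Å at the end. Just this step of the cycle was calculated.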